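`CO[CH2:6][CH2:5][Se@@:4](C)=[O:9]`

A methoxy group sits on C6 and a selenium atom, Se4, on the neighbouring C5 in the reactant of `CO[CH2:6][CH2:5][Se@@:4](C)=[O:9]>>CO[CH:6]=[CH2:5].C[Se:4][OH:9]`. As drawn, from left to right, this step is a selenoxide syn elimination.

What else stands at the reacting atoms of the reactant? C6 bears two hydrogens besides the methoxy group, and H6 is one of them. C5 also bears two hydrogens, and both stay on C5 in the products. Se4 carries a methyl group and the oxygen O9, drawn with a double bond, and the structure is drawn with a defined configuration at selenium.

Where does H6 go? It is bonded to C6 in the reactant and to O9 in the selenium product, so the H6-C6 bond breaks and the H6-O9 bond forms.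

What happens to the selenium atom? It is bonded to C5 in the reactant and stands in a separate molecule in the products, so the C5-Se4 bond breaks in the same step.

What becomes of the link between the two carbons? The C6-C5 bond, drawn single in the reactant, rises to a double bond. The methoxy group and the methyl group on Se4 keep their bonds.

What comes out? Two molecules come out. One is `[CH2:5]=[CH:6]OC`, methyl vinyl ether, whose new double bond joins C6, now bearing one hydrogen and the methoxy group, to C5, now a methylene end. The other is `C[Se:4][OH:9]`, in which Se4 holds O9 by a single bond and O9 bears the former H6.

Barriers from the reactant at its lowest located minimum, in electronic energy, in the gas phase, on geometries optimised at B3LYP-D3(BJ)/def2-SVP. At M06-2X/def2-TZVP this step's barrier is 27.8 kcal/mol, at ωB97M-V/def2-TZVP 28.3 kcal/mol: a move by +0.5 kcal/mol. Its class, 57 steps computed alike, has a median of +0.8 kcal/mol for that change, with eight of ten from +0.4 kcal/mol to +1.1 kcal/mol: this step lies inside that span. The barrier at M06-2X/def2-TZVP with the class's median added came within 0.4 kcal/mol of the barrier at ωB97M-V/def2-TZVP in eight of ten or more of these steps: allow for as much on a next step of the class. For this step too the sum came within the allowance: 28.6 kcal/mol, 0.3 kcal/mol from its barrier at ωB97M-V/def2-TZVP; taken as it is, the barrier at M06-2X/def2-TZVP misses that at ωB97M-V/def2-TZVP by 0.5 kcal/mol; this step is one of the 57 steps counted.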